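`FC(F)(F)/[CH:1]=[CH:8]/[CH:3]=[CH2:7].O=[N+]([O-])[C:6]1=[CH:4]CCC1`

The ring to watch at the saddle point has six atoms, C1, C8, C3, C7, C6 and C4, and they belong to this step as drawn: `FC(F)(F)/[CH:1]=[CH:8]/[CH:3]=[CH2:7].O=[N+]([O-])[C:6]1=[CH:4]CCC1>>O=[N+]([O-])[C@:6]12CCC[C@H:4]1[C@H:1](C(F)(F)F)[CH:8]=[CH:3][CH2:7]2`

Read the partners one at a time. The open chain `[CH2:7]=[CH:3]/[CH:8]=[CH:1]/C(F)(F)F` has a methylene end at C7 and carries the trifluoromethyl group on C1, the carbon at its other end. The partner `O=[N+]([O-])[C:6]1=[CH:4]CCC1` is a five-membered ring with a nitro group on C6, and C6 is double-bonded to C4. Two bonds form, C7-C6 and C1-C4. In the drawn product, C3-C8 rises to a double bond. C7-C3 drops to a single bond, C8-C1 drops to a single bond, and C6-C4 drops to a single bond. The nitro group stays on C6, the trifluoromethyl group stays on C1, and the new six-membered ring shares C6-C4 with the five-membered ring.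

As drawn, from left to right, this step is a Diels-Alder reaction. The group on the reacting carbon of the ring sits under the diene's two inner atoms, and the ring that holds the reacting double bond points away from them.

Note for later me: the saddle point and the minima on both sides were optimised at B3LYP-D3(BJ)/def2-SVP, and each other level here is a single point on those geometries. What, then, does each of those levels do to the barrier for this step? How high is the barrier at each one? And what reaction energy does each one give?

Here the level is B3LYP-D3(BJ)/def2-SVP in the gas phase, energies are told in electronic energy and a barrier is measured from the separated molecules, save where something else is named.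

Shifts come before barriers in these notes, one level at a time. With B3LYP-D3(BJ)/def2-SVP as the reference, B3LYP-D3(BJ)/def2-TZVP//B3LYP-D3(BJ)/def2-SVP gives a barrier, counted from the separated molecules, that is 6.6 kcal/mol higher, in electronic energy in the gas phase. The next level on the list is M06-2X/6-31G(d): with B3LYP-D3(BJ)/def2-SVP as the reference, M06-2X/6-31G(d)//B3LYP-D3(BJ)/def2-SVP gives a barrier, counted from the separated molecules, that is 2.2 kcal/mol higher, in electronic energy in the gas phase. The list closes with ωB97M-V/def2-TZVP: with B3LYP-D3(BJ)/def2-SVP as the reference, ωB97M-V/def2-TZVP//B3LYP-D3(BJ)/def2-SVP gives a barrier, counted from the separated molecules, that is 7.9 kcal/mol higher, in electronic energy in the gas phase.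

Now the barriers themselves, in that same order of levels, with the geometry's own level at the head. With the saddle point and the minima on both sides kept as optimised at B3LYP-D3(BJ)/def2-SVP, the barrier in electronic energy above the separated molecules in the gas phase comes to 8.8 kcal/mol at B3LYP-D3(BJ)/def2-SVP, 15.4 kcal/mol at B3LYP-D3(BJ)/def2-TZVP, 11.0 kcal/mol at M06-2X/6-31G(d) and 16.7 kcal/mol at ωB97M-V/def2-TZVP.

Now the other end of the path: what separates the two reactants from the product in energy? The calculation gives a -47.8 kcal/mol reaction energy in electronic energy between the separate, relaxed molecules of the two sides at B3LYP-D3(BJ)/def2-SVP in the gas phase. Next on the list comes a -36.9 kcal/mol reaction energy in electronic energy between the separate, relaxed molecules of the two sides at B3LYP-D3(BJ)/def2-TZVP//B3LYP-D3(BJ)/def2-SVP in the gas phase. After that stands a -53.9 kcal/mol reaction energy in electronic energy between the separate, relaxed molecules of the two sides at M06-2X/6-31G(d)//B3LYP-D3(BJ)/def2-SVP in the gas phase. The final entry is a -48.8 kcal/mol reaction energy in electronic energy between the separate, relaxed molecules of the two sides at ωB97M-V/def2-TZVP//B3LYP-D3(BJ)/def2-SVP in the gas phase.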